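`CC[n:4]1[n:3][c:8](-c2cc(F)cc(F)c2)[o:2][c:6]1=O`

C8-O2 and N4-C6 are the bonds to look for in `CC[n:4]1[n:3][c:8](-c2cc(F)cc(F)c2)[o:2][c:6]1=O>>CC[N-:4][N+:3]#[C:8]c1cc(F)cc(F)c1.O=[C:6]=[O:2]`. The step drawn here, read from left to right, is a loss of carbon dioxide from a 1,3,4-oxadiazol-2(3H)-one to a nitrile imine. The reactant is a five-membered ring made up of N4, N3, C8, O2 and C6. C6 carries an exocyclic carbonyl oxygen and is singly bonded to N4 and to O2 within the ring. C8 is double-bonded to N3 and singly bonded to O2. N4 carries an ethyl group, and C8 carries a phenyl ring with fluorine atoms at its two meta positions. Both breaking bonds are ring bonds, and they divide the five ring atoms into two fragments: N4, N3 and C8 in one, C6 and O2 in the other. The product side holds two molecules. The first is the nitrile imine, an open chain running from C8 through N3 to N4, with the difluorophenyl ring at its C8 end and the ethyl group at its N4 end. N3 bears a formal positive charge and N4 a formal negative one. The second is carbon dioxide, with C6 at its centre, doubly bonded to O2 and to the oxygen that was the carbonyl oxygen of the ring. No pair of atoms that was unbonded in the reactant is bonded on the product side. C8-N3 rises to a triple bond. C6-O2 rises to a double bond. A reaction energy is the difference between the separate, relaxed molecules of the two sides; only the level of the energy changes: the geometries are those of B3LYP-D3(BJ)/def2-SVP; the energies are electronic, in the gas phase. This step's reaction energy reads 50.1 kcal/mol at B3LYP-D3(BJ)/def2-SVP and 42.1 kcal/mol at B3LYP-D3(BJ)/def2-TZVP: a shift of -8.0 kcal/mol. In this class, with 111 steps counted, shifts run from -7.9 kcal/mol to -6.9 kcal/mol in eight cases of ten, with a median of -7.5 kcal/mol; this step is among those counted and lies under that span. For a further step in this class, take 7.5 kcal/mol off its reaction energy at B3LYP-D3(BJ)/def2-SVP to estimate the one at B3LYP-D3(BJ)/def2-TZVP, allowing 0.6 kcal/mol, that span's farthest reach from its median; that margin is on the change of level alone. For this step the rule yields 50.1 kcal/mol less 7.5 kcal/mol, that is 42.6 kcal/mol, where B3LYP-D3(BJ)/def2-TZVP gives 42.1 kcal/mol, a gap of 0.5 kcal/mol, inside the margin; a step beyond the span's end nearer the median can still lie inside the margin, which is the span's longer side.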